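Which bonds does this step make and lose, and how does it stand among the steps of its class?

Read from the left of `COC(=O)C[N:3]=[N+:8]=[N-:6].CC(=O)O[CH:5]=[CH2:2]>>COC(=O)C[N:3]1[N:8]=[N:6][CH2:2][C@@H:5]1OC(C)=O`, the azide `COC(=O)C[N:3]=[N+:8]=[N-:6]` carries a methylene on N3, and that methylene links N3 to the carbonyl carbon of a methyl ester. N3 is one outer nitrogen of the chain, N8 is the central one with a formal positive charge, and N6 is the other end with a formal negative charge. The alkene `[CH2:2]=[CH:5]OC(C)=O` has an acetoxy group on C5, joined through its single-bonded oxygen, along with one hydrogen; C2 is a methylene end with two hydrogens and no other group.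

As drawn, from left to right, this step is a 1,3-dipolar cycloaddition of an azide to an alkene.

On the product side stands one molecule, `COC(=O)C[N:3]1[N:8]=[N:6][CH2:2][C@@H:5]1OC(C)=O`, whose ring has five atoms: N3, N8, N6, C2 and C5. N3-C5 and N6-C2 are the two new bonds. N3-N8 drops to a single bond, and C5-C2 drops to a single bond. Neither N8 nor N6 carries a formal charge in the product. N3 has three single bonds, to N8, C5 and the ester-bearing methylene. C2 is a ring methylene between N6 and C5. C5 is a stereocentre, drawn as one configuration, with N3, C2, the acetoxy oxygen and one hydrogen around it.

The geometries come from B3LYP-D3(BJ)/def2-SVP and stay the same at both levels; each reaction energy is taken between the separate, relaxed molecules of the two sides; all energies are electronic energies in the gas phase. From M06-2X/def2-TZVP to ωB97M-V/def2-TZVP this step's reaction energy goes from -34.7 kcal/mol to -38.3 kcal/mol: the reaction energy shifts by -3.6 kcal/mol. In this class, with 636 steps counted, the median shift is -3.4 kcal/mol and eight of ten fall between -4.0 kcal/mol and -2.8 kcal/mol; this step is among those counted and lies inside that span. For a further step in this class, the class's rule gives that step's reaction energy at ωB97M-V/def2-TZVP as the one at M06-2X/def2-TZVP less 3.4 kcal/mol, allowing 0.6 kcal/mol, as far as that span reaches from the median; that margin is on the change of level alone. On this step: -34.7 kcal/mol less 3.4 kcal/mol gives -38.1 kcal/mol, against -38.3 kcal/mol at ωB97M-V/def2-TZVP, a gap of 0.2 kcal/mol, inside the margin.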